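`Cl[C:5]#[N+:9][N-:6]c1ccccc1.C1CC1[C:1]#[CH:8]`

Student: How much does the barrier of this step depend on the level of theory?

Tutor: Start with the ring of five reacting atoms at the saddle point, with C5, N9 and N6 from one molecule and C1 and C8 from the other, in the reaction `Cl[C:5]#[N+:9][N-:6]c1ccccc1.C1CC1[C:1]#[CH:8]>>Cl[c:5]1[n:9][n:6](-c2ccccc2)[cH:8][c:1]1C1CC1`. As drawn, from left to right, this step is a 1,3-dipolar cycloaddition of a nitrile imine to an alkyne.

Read the drawing atom by atom. C5 carries the chlorine, N6 carries the phenyl ring, and N9 stands between them. In the alkyne, C1 carries the cyclopropyl ring and C8 carries the hydrogen. Two new bonds close the product ring: C5-C1 forms and N6-C8 forms.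

The saddle point and the minima on both sides were optimised at B3LYP-D3(BJ)/def2-SVP, and each other level is a single point on those same structures. Two questions are now open. How high is the barrier at each level? And how far does each value stand from the one at the level of the geometry?

What follows is electronic energy at B3LYP-D3(BJ)/def2-SVP in the gas phase, with each barrier counted from the separated molecules, wherever nothing else is named. The saddle point then carries a 2.2 kcal/mol barrier in electronic energy above the separated molecules at B3LYP-D3(BJ)/def2-SVP in the gas phase. With the next basis set, the same structures carry a 4.5 kcal/mol barrier in electronic energy above the separated molecules at B3LYP-D3(BJ)/def2-TZVP//B3LYP-D3(BJ)/def2-SVP in the gas phase. A change of method at the original basis set brings a 2.0 kcal/mol barrier in electronic energy above the separated molecules at PBE0-D3(BJ)/def2-SVP//B3LYP-D3(BJ)/def2-SVP in the gas phase. Two further levels remain. One of them gives a 4.8 kcal/mol barrier in electronic energy above the separated molecules at M06-2X/6-31G(d)//B3LYP-D3(BJ)/def2-SVP in the gas phase. The other gives a 6.0 kcal/mol barrier in electronic energy above the separated molecules at ωB97M-V/def2-TZVP//B3LYP-D3(BJ)/def2-SVP in the gas phase.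

Now the far end of the path, where the product ring is closed. How does the product side lie against the reactants? The level of the geometry gives a -112.4 kcal/mol reaction energy in electronic energy between the separate, relaxed molecules of the two sides at B3LYP-D3(BJ)/def2-SVP in the gas phase. In the same sequence comes a -103.9 kcal/mol reaction energy in electronic energy between the separate, relaxed molecules of the two sides at B3LYP-D3(BJ)/def2-TZVP//B3LYP-D3(BJ)/def2-SVP in the gas phase. Then there is a -123.8 kcal/mol reaction energy in electronic energy between the separate, relaxed molecules of the two sides at PBE0-D3(BJ)/def2-SVP//B3LYP-D3(BJ)/def2-SVP in the gas phase. The next value is a -119.4 kcal/mol reaction energy in electronic energy between the separate, relaxed molecules of the two sides at M06-2X/6-31G(d)//B3LYP-D3(BJ)/def2-SVP in the gas phase. The sequence closes with a -115.4 kcal/mol reaction energy in electronic energy between the separate, relaxed molecules of the two sides at ωB97M-V/def2-TZVP//B3LYP-D3(BJ)/def2-SVP in the gas phase.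

Back to the saddle point, for your question itself, taking one pair of levels at a time. First, set against B3LYP-D3(BJ)/def2-SVP, B3LYP-D3(BJ)/def2-TZVP//B3LYP-D3(BJ)/def2-SVP raises the barrier, counted from the separated molecules, by 2.3 kcal/mol; both barriers are in electronic energy in the gas phase. Next, set against B3LYP-D3(BJ)/def2-SVP, PBE0-D3(BJ)/def2-SVP//B3LYP-D3(BJ)/def2-SVP moves the barrier, counted from the separated molecules, by 0.2 kcal/mol: the two values count as about the same; both barriers are in electronic energy in the gas phase. For the third pair, set against B3LYP-D3(BJ)/def2-SVP, M06-2X/6-31G(d)//B3LYP-D3(BJ)/def2-SVP raises the barrier, counted from the separated molecules, by 2.6 kcal/mol; both barriers are in electronic energy in the gas phase. For the final pair, set against B3LYP-D3(BJ)/def2-SVP, ωB97M-V/def2-TZVP//B3LYP-D3(BJ)/def2-SVP raises the barrier, counted from the separated molecules, by 3.8 kcal/mol; both barriers are in electronic energy in the gas phase.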